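What bonds change in `CC[C@@H:3](CC(C)C)[C:5](=O)[CH:7]=[N+:8]=[N-:9]>>CC[C@@H:3](CC(C)C)[CH:7]=[C:5]=O.[N:8]#[N:9]`, and how high is its barrier?

As drawn, from left to right, this step is a Wolff rearrangement.

Take the bonds that have to be made and broken. C3-C7 forms. C3-C5 breaks. C7-N8 breaks as well: it is drawn as a double bond in the reactant, and it is lost. C5-C7, a single bond in the reactant, rises to a double bond. N8-N9, drawn double in the reactant, rises to a triple bond.

Now look at what carries those bonds. The reactant is a diazo ketone. Its reacting chain runs from C3 through the carbonyl carbon C5 to C7. C5 bears the carbonyl oxygen and no hydrogen. C7 bears one hydrogen and the diazo group, with the formal positive charge on N8 and the formal negative charge on N9, the terminal atom. C3 is a stereocentre: it bears one hydrogen, an ethyl group and an isobutyl group, and C5 is its fourth neighbour. No bond inside the ethyl or the isobutyl group changes, and neither side as drawn holds a ring.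

The new organic molecule is a ketene, with C7 and C5 as its two cumulated carbons and the oxygen still on C5. C3 keeps its three groups and its stereo sense as drawn, with C7 where C5 stood. N8 and N9 leave as dinitrogen, a neutral molecule of its own.

Both barriers are electronic energies in the gas phase, counted from the reactant at its lowest located minimum, on geometries from B3LYP-D3(BJ)/def2-SVP.

-8.1 kcal/mol: by so much this step's barrier moves from B3LYP-D3(BJ)/def2-SVP, 41.8 kcal/mol, to ωB97M-V/def2-TZVP, 33.7 kcal/mol.

The class's own record, 97 steps computed alike: a median move of -10.2 kcal/mol, eight of ten from -11.1 kcal/mol to -8.2 kcal/mol: this step lies over the upper end of that span.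

Add the class's median to a barrier at B3LYP-D3(BJ)/def2-SVP: in eight of ten or more of these steps the sum lay within 2.0 kcal/mol of the barrier at ωB97M-V/def2-TZVP; on a next step of the class allow for as much.

Held against this step: the sum, 31.6 kcal/mol, lies 2.1 kcal/mol from the barrier at ωB97M-V/def2-TZVP, 33.7 kcal/mol: outside the allowance.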